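`N#CC[N:6]=[N+:8]=[N-:3].C[Se][CH:2]=[CH2:7]`

The bonds change within a ring of five atoms at the transition state: N6, N8 and N3 of the azide `N#CC[N:6]=[N+:8]=[N-:3]`, and C2 and C7 of the vinyl selenide `C[Se][CH:2]=[CH2:7]`. In the azide, N6 carries the cyanomethyl group, N8 is the central nitrogen with the formal positive charge, and N3 is the terminal nitrogen with the formal negative charge. In the alkene, C2 carries the methylselanyl group and C7 is the unsubstituted methylene end. The product `C[Se][C@H:2]1[N:6](CC#N)[N:8]=[N:3][CH2:7]1` shows how the two partners are joined. N6-C2 forms and N3-C7 forms, so the substituted nitrogen ends up next to the carbon that bears selenium, and the terminal nitrogen is attached to the methylene carbon. C2-C7 drops to a single bond, and N6-N8 drops to a single bond as well. The whole change reads `N#CC[N:6]=[N+:8]=[N-:3].C[Se][CH:2]=[CH2:7]>>C[Se][C@H:2]1[N:6](CC#N)[N:8]=[N:3][CH2:7]1`.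

The drawn structures leave several things open. How high is the barrier? Where on the path does the transition state lie? Do the bond changes come in one stage or in several? And where does each of the two new bonds reach the midpoint of its change?

Two conventions are needed for the walk along the path: energies are given in electronic energy at B3LYP-D3(BJ)/def2-SVP in the gas phase, unless something else is named, and a barrier is counted from the complex of the two partners; and the charges are IAO charges and the bond orders are of Wiberg's kind, in the IAO basis.

The walk starts at the reactant end, where the thing to look at is the pair of contacts between the ends of the azide and the two alkene carbons. In the calculation, at 3% of the stretch of the path in which the bonds change the electronic energy at B3LYP-D3(BJ)/def2-SVP in the gas phase is 9.9 kcal/mol above the complex of the two partners, with N6-C2 at 2.58 Å (bond order 0.06), N3-C7 at 2.53 Å (0.07).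

The next thing to look for is the top of the profile. On its position, the transition state comes at 40% of the stretch of the path in which the bonds change. The structure to inspect there is again the pair of nitrogen-carbon contacts: at 40% of the stretch of the path in which the bonds change the electronic energy at B3LYP-D3(BJ)/def2-SVP in the gas phase is 18.6 kcal/mol above the complex of the two partners, with N6-C2 at 2.24 Å (bond order 0.28), N3-C7 at 2.09 Å (0.40). Judged by how far the bond changes have come, the transition state is early. The climb to this point is a barrier of 18.6 kcal/mol in electronic energy above the complex of the two partners at B3LYP-D3(BJ)/def2-SVP in the gas phase. A single-point energy on the same geometries yields a barrier of 23.5 kcal/mol in electronic energy above the complex of the two partners at ωB97M-V/def2-TZVP//B3LYP-D3(BJ)/def2-SVP in the gas phase.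

With the saddle point located, the question of the course of the bond changes can be taken up. As computed, along the path the bonds change in one stage. For each new bond the midpoint of its change can be given separately. N3-C7 reaches half of its change at 48% of the stretch of the path in which the bonds change. N6-C2 reaches half of its change at 59% of that stretch.

What remains is the product end of the stretch, where the five atoms have become a ring of the drawn molecule and the two nitrogen-carbon distances are those to read. There, at 96% of the stretch of the path in which the bonds change the electronic energy at B3LYP-D3(BJ)/def2-SVP in the gas phase is 14.8 kcal/mol below the complex of the two partners, with N6-C2 at 1.64 Å (bond order 0.86), N3-C7 at 1.52 Å (0.97).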